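`C/[N:1]=[C:6](\C(F)(F)F)[O:5][c:9]1ccc(-c2ccco2)cc1>>C[N:1]([C:6](C(F)(F)F)=[O:5])[c:9]1ccc(-c2ccco2)cc1`

`C/[N:1]=[C:6](\C(F)(F)F)[O:5][c:9]1ccc([N+](=O)[O-])cc1>>C[N:1]([C:6](C(F)(F)F)=[O:5])[c:9]1ccc([N+](=O)[O-])cc1`

As drawn, from left to right, either reaction is a Chapman rearrangement.

One substituent separates the two structures: the 2-furyl member has a furan ring where the nitro member has a nitro group, and the rest of the drawing is shared. In the 2-furyl member, the furan ring, five atoms with one oxygen among them, is joined to the benzene ring through the carbon beside that oxygen. In the nitro member, the group's nitrogen is bonded to the benzene ring and to two oxygens, drawn with a positive charge on that nitrogen and a negative charge on one oxygen.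

Each reactant is an aryl imidate: C6 bears a trifluoromethyl group, a double bond to N1 and a single bond to O5; N1 carries a methyl group; and O5 links to C9 of the benzene ring. In both reactions the aryl ring migrates from O5 to N1: C9-N1 forms and C9-O5 breaks. C6-N1 drops to a single bond, and O5-C6 rises to a double bond. The changed group stands on the ring carbon para to C9. C9 is the atom that gains and loses a bond, so the group sits on no reacting atom and on no neighbour of one. Each product is a trifluoroacetamide: N1 holds the methyl group, the aryl ring and the carbonyl carbon C6, with O5 as the carbonyl oxygen.

The numbers compared are electronic energies at B3LYP-D3(BJ)/def2-SVP; gaps of 1.0 kcal/mol or less are left uncalled; no structure is optimised anew in the solvent model: the geometries are the gas-phase ones; both members' barriers are counted from the reactant at its lowest located minimum. In the gas phase, the 2-furyl member has a barrier of 43.8 kcal/mol and the nitro member one of 40.5 kcal/mol: the nitro member has the lower barrier, by 3.3 kcal/mol. For the 2-furyl member the barrier in a conductor-like polarizable continuum model of acetonitrile is 41.7 kcal/mol, for the nitro member it is 36.5 kcal/mol; the nitro member's is the lower by 5.2 kcal/mol. The barriers move by -2.1 kcal/mol for the 2-furyl member and by -4.0 kcal/mol for the nitro member between the gas phase and the conductor-like model of acetonitrile; the gap between the two, counted as the nitro member's barrier less the 2-furyl member's, changes from -3.3 kcal/mol to -5.2 kcal/mol, by 1.9 kcal/mol. Among 178 counted pairs that 132 reactions of the class form, 2.1 kcal/mol is the median size of a barrier's move and 0.7 kcal/mol that of a gap's; eight of ten gaps move by 1.6 kcal/mol or less; counted over the 99 pairs whose gap is called in the gas phase: the same order in the conductor-like model of acetonitrile in 77, the other order in none, too close to call in 22; this pair is among those counted. When a further pair of the class is taken up, take the gap in the gas phase as the estimate of the gap in the conductor-like model of acetonitrile, usually to within 1.6 kcal/mol; against a gap's 0.7 kcal/mol, a barrier's own median move is 2.1 kcal/mol: twice as much or more; these numbers are on the change of medium alone, not on how true the continuum model is. This pair's gap moves by 1.9 kcal/mol, beyond the allowance of 1.6 kcal/mol; the order of the two holds, with the nitro member the lower in the gas phase as in the conductor-like model of acetonitrile.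

How often such an estimate holds was counted on some computed cases of the class; for further cases it may hold less often.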